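The forecaster saw the drawn structures, the list of bonds that change, the level of theory and the medium; it saw no energy, no length and no bond order from the calculation. The reactant `N/[C:2](=[N:7]/[CH:6](O)[CH3:8])[CH2:5]O` carries a methyl group, C8, on C6, and C6 is joined through N7 to C2, which in turn bears C5 with its hydroxyl group and the hydrogen H5. In the step `N/[C:2](=[N:7]/[CH:6](O)[CH3:8])[CH2:5]O>>N[C:2](/[N:7]=[CH:6]/O)=[CH:5]\O.[CH4:8]` the hydrogen H5 passes to the methyl carbon, and methane leaves. C8-H5 forms, C5-H5 breaks and C6-C8 breaks. C5-C2 rises to a double bond, C2-N7 drops to a single bond, and C6-N7 rises to a double bond. The reacting atoms H5, C5, C2, N7, C6 and C8 form a ring of six atoms at the transition state.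

The forecaster reasoned that a strong bond from carbon to hydrogen and a single bond to a methyl carbon both had to be given up. It reasoned that the methyl carbon would be a poor acceptor for the hydrogen because no polarizing substituent stands on it. The forecaster concluded that the loss of a saturated alkane should be among the hardest reactions of this type. The conjugation of the product was expected to ease the reaction energy somewhat. For the geometry, the forecaster pictured the hydrogen between C5 and C8 with the breaking bond to C5 stretched. The forecaster thought that the bond to the methyl carbon should be largely broken at the saddle point, since the methyl group would have to be on its way to methane for the hydrogen to reach it. The forecaster argued that bond breaking would outweigh bond making, and that the hydroxyl and amino groups would help only once the new pi system had developed. A late transition state was therefore expected.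

The optimised reactant has C5-H5 at 1.10 Å at the reactant end of the path and C6-C8 at 1.53 Å. At the saddle point, which has a single imaginary frequency of 1225i cm-1, the hydrogen in flight is found with C5-H5 at 1.31 Å at the transition state. On this bond, the forecast of 1.42 Å for C5-H5 came out 0.11 Å too long, which counts as a hit. The partner bond of the hydrogen is found as C8-H5 at 1.53 Å. The bond to the departing methyl carbon stands as C6-C8 at 2.40 Å. The forecast of 2.12 Å for C6-C8 came out 0.28 Å too short.

The height of the saddle point comes next, and a convention is needed: unless something else is named, an energy here is an electronic energy at ωB97M-V/def2-TZVP on geometries from B3LYP-D3(BJ)/def2-SVP in the gas phase, and a barrier is counted from the minimum at the reactant end of the path. For this step the computed result is a 69.8 kcal/mol barrier in electronic energy above the minimum at the reactant end of the path at ωB97M-V/def2-TZVP//B3LYP-D3(BJ)/def2-SVP in the gas phase. As for the height, the blind forecast of 67.0 kcal/mol for the barrier in electronic energy above the minimum at the reactant end of the path at ωB97M-V/def2-TZVP//B3LYP-D3(BJ)/def2-SVP in the gas phase came out 2.8 kcal/mol too low.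

The remaining question is where on the path the saddle point lies. Here bond orders are Wiberg bond orders in the IAO basis and charges are IAO charges, at B3LYP-D3(BJ)/def2-SVP. By this measure C6-C8 has covered 68% of the way to its product bond order at the transition state, while C5-H5 has covered 41% of the way to its product bond order and C8-H5 has covered 38% of the way to its product bond order. Over the set, the three forming and breaking bonds have made 49% of their change in bond order on average. Regarding its position, the blind forecast that the transition state would be late does not hold: the saddle point is central.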